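How do I think through the step `c1(-c2[n:3][n:9]c3n[nH]c(N)c3c2-c2ccccn2)ccccn1.C(=C)[CH2:4][Br:5]>>n1c2[n+:9]([n:3]c(c(c2c(N)[nH]1)-c1ncccc1)-c1ccccn1)[CH2:4]C=C.[Br-:5]`, and how high is its barrier?

Take the bonds, named by their labels: N9-C4 forms and C4-Br5 breaks. The drawing shows a halide displacement at carbon by the ring nitrogen of a pyridine-type heteroarene. Now read what surrounds the reacting atoms. C4 is a methylene carbon that carries Br5 and a vinyl group. N9 is a ring nitrogen, bonded to N3 and to a ring-fusion carbon. The carbon next to N3 carries a pyridine ring, and so does the carbon beside it. The substrate is a six-membered ring with two adjacent nitrogens, fused to a five-membered ring that bears the amino group. In the product, N9 carries the allyl group and a formal positive charge, and Br5 stands alone as bromide.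

That gives us some questions. How long are the two bonds at the transition state? What angle do N9, C4 and Br5 make there? Which partner gives electrons? And what is the barrier?

Two lengths give us a scale: C4-Br5 measuring 1.96 Å at the reactant end, and N9-C4 measuring 1.46 Å at the product end of the path. Against that scale, the calculation has lengths of 1.88 Å for N9-C4 and 2.63 Å for C4-Br5 at the saddle point. The three reacting atoms form a clear angle too, with N9-C4-Br5 at 171° in the transition state.

Lengths are one measure of bonding, and bond orders are another. A note on those: GFN2-xTB yielded both the charges and the Wiberg bond orders. The optimised structure shows an N9-C4 bond order of 0.50 in the transition state and a C4-Br5 bond order of 0.28.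

Now the electrons. The substrate has given up charge at the transition state, and the allyl bromide has taken up charge at the saddle point.

That leaves the height, and here is the convention: the measure is gas-phase free energy (low modes after Grimme, at 298 K and 1 atm), from the separated molecules, where nothing else is named. Behind both geometries and energies stands a neural network potential named OrbMol v2. For this step, the computation shows a barrier of 36.4 kcal/mol. The barrier comes from one starting conformer. The potential approximates ωB97M-V with def2-TZVPD.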